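Which bonds have to be made and broken in `Fc1ccccc1[C@H:6]1[CH:9]=[CH:2][S:4]1>>Fc1ccccc1/[CH:6]=[CH:9]/[CH:2]=[S:4]`?

The step drawn here, read from left to right, is a four-electron ring opening of a 2H-thiete.

One bond breaks, S4-C6, and none forms between atoms that were apart.

What is the reactant? It is a four-membered ring of C6, C9, C2 and S4, with a double bond between C2 and C9. C6 is the one saturated carbon of this ring. It is a stereocentre as drawn, and it bears one hydrogen and an ortho-fluorophenyl group. C9 and C2 bear one hydrogen each, and S4 has only its two ring bonds.

What is the product? It is an open chain running C6, C9, C2, S4: an unsaturated thioaldehyde, with S4 at the end of the chain and bonded to C2 alone. C6 is no longer a stereocentre.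

What becomes of the other bonds along the chain? C2-C9 drops to a single bond. C9-C6 rises to a double bond, drawn E, with the ortho-fluorophenyl group and C2 on opposite sides. S4-C2 rises to a double bond.

The zero of every barrier is the reactant at its lowest located minimum; one level serves throughout, B3LYP-D3(BJ)/def2-SVP, and the energies are electronic; nothing was optimised in a solvent model: the gas-phase geometries are kept, and the energy in such a model is computed on them as they are.

From the gas phase to a conductor-like polarizable continuum model of toluene this step's barrier goes from 14.7 kcal/mol to 13.9 kcal/mol, a shift of -0.8 kcal/mol with the change of medium.

In the class as counted, 106 steps, the barrier shifts by a median of -0.6 kcal/mol, in eight of ten steps by -1.1 kcal/mol to -0.1 kcal/mol; this step belongs to those counted and lies within that span.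

Where a further step of this class comes in, the estimate of the barrier in the conductor-like model of toluene is the value in the gas phase less 0.6 kcal/mol, in most cases within 0.5 kcal/mol (so far does the span reach from its median); no error of a continuum model is in that margin, only the spread of the shift; the margin of this class is larger than half of its median shift (0.5 kcal/mol against 0.6 kcal/mol): in eight of ten counted steps the barrier shifts the same way, by -1.1 kcal/mol at one end and -0.1 kcal/mol at the other, so the class gives the direction and not the size.

On the present step 14.7 kcal/mol less 0.6 kcal/mol comes out at 14.1 kcal/mol, and the calculation in the conductor-like model of toluene has 13.9 kcal/mol; the gap, 0.2 kcal/mol, lies inside the margin; with nothing taken off the gap would be 0.8 kcal/mol.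

How often such an estimate holds was counted on some computed cases of the class; for further cases it may hold less often.

B3LYP-D3(BJ)/def2-SVP puts this step's gas-phase barrier too low: on the same geometries ωB97M-V/def2-TZVP gives 22.2 kcal/mol.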